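`Fc1c(F)c(F)c(-[c:5]2nc[cH:8][n:7][n:1]2)c(F)c1F.C1CC1[C:3]#[CH:9]`

Student: When people quote "the barrier" of this step, which number do they mean?

Tutor: The bonds to make are C5-C3 and C8-C9, and the bonds to break are C5-N1 and N7-C8, in the reaction drawn as `Fc1c(F)c(F)c(-[c:5]2nc[cH:8][n:7][n:1]2)c(F)c1F.C1CC1[C:3]#[CH:9]>>Fc1c(F)c(F)c(-[c:5]2nc[cH:8][cH:9][c:3]2C2CC2)c(F)c1F.[N:7]#[N:1]`. Let us read the structures slowly. The ring of `Fc1c(F)c(F)c(-[c:5]2nc[cH:8][n:7][n:1]2)c(F)c1F` carries a pentafluorophenyl group on C5, and N1 and N7 are neighbours in it. In `[CH:9]#[C:3]C1CC1` the cyclopropyl group stands on C3, and C9 carries a hydrogen. On the right, N1 and N7 have left as `N#N`, and C3 and C9 stand in the ring of `Fc1c(F)c(F)c(-c2ncccc2C2CC2)c(F)c1F`. As drawn, from left to right, this step is a Diels-Alder reaction of a triazine or pyridazine with an alkyne in which dinitrogen leaves in the same kinetic step. From the saddle point the path followed at this level leads down to the aromatic ring and dinitrogen and passes the bicyclic adduct's geometry without stopping at a minimum.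

Now to your question. How high does the saddle point of this step stand, and does that height stay one number when the kind of energy changes? Before any height, we fix the convention: unless something else is named, barriers are counted from the separated molecules and given in electronic energy, in the gas phase, at ωB97M-V/def2-TZVP//B3LYP-D3(BJ)/def2-SVP. The saddle point of this step has a barrier that comes to 23.3 kcal/mol above the separated molecules, in electronic energy at ωB97M-V/def2-TZVP//B3LYP-D3(BJ)/def2-SVP in the gas phase. That bare electronic value is our starting point, and each further kind of energy gives a new number for the same saddle point.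

Zero-point energy is the vibrational energy that a molecule keeps even in its lowest vibrational state. Include it and you get a barrier that comes to 24.1 kcal/mol above the separated molecules, in electronic energy with zero-point energy at ωB97M-V/def2-TZVP//B3LYP-D3(BJ)/def2-SVP in the gas phase. Going from electronic energy to electronic energy with zero-point energy at B3LYP-D3(BJ)/def2-SVP in the gas phase moves the barrier, counted from the separated molecules, by 0.8 kcal/mol: the two values count as about the same. Next is enthalpy, with a barrier that comes to 23.5 kcal/mol above the separated molecules, in enthalpy at ωB97M-V/def2-TZVP//B3LYP-D3(BJ)/def2-SVP in the gas phase. Going from electronic energy to enthalpy at B3LYP-D3(BJ)/def2-SVP in the gas phase moves the barrier, counted from the separated molecules, by 0.2 kcal/mol: the two values count as about the same.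

Free energy comes next, in its harmonic form, with a barrier that comes to 37.8 kcal/mol above the separated molecules, in free energy (harmonic, 1 atm) at ωB97M-V/def2-TZVP//B3LYP-D3(BJ)/def2-SVP in the gas phase. Going from electronic energy to free energy (harmonic, 1 atm) at B3LYP-D3(BJ)/def2-SVP in the gas phase raises the barrier, counted from the separated molecules, by 14.5 kcal/mol. Now change the treatment of low modes: the same standard state gives a barrier that comes to 38.4 kcal/mol above the separated molecules, in free energy (low modes after Grimme, 1 atm) at ωB97M-V/def2-TZVP//B3LYP-D3(BJ)/def2-SVP in the gas phase. Going from electronic energy to free energy (low modes after Grimme, 1 atm) at B3LYP-D3(BJ)/def2-SVP in the gas phase raises the barrier, counted from the separated molecules, by 15.1 kcal/mol. Last comes the standard state. The harmonic treatment gives a barrier that comes to 35.9 kcal/mol above the separated molecules, in free energy (harmonic, 1 M) at ωB97M-V/def2-TZVP//B3LYP-D3(BJ)/def2-SVP in the gas phase. The treatment of low modes gives a barrier that comes to 36.5 kcal/mol above the separated molecules, in free energy (low modes after Grimme, 1 M) at ωB97M-V/def2-TZVP//B3LYP-D3(BJ)/def2-SVP in the gas phase.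

Where does the step lead? The step has a reaction energy of -99.5 kcal/mol between the minima at the two ends of the path, in electronic energy at ωB97M-V/def2-TZVP//B3LYP-D3(BJ)/def2-SVP in the gas phase. The same step shows a reaction energy of -95.9 kcal/mol between the minima at the two ends of the path, in electronic energy at B3LYP-D3(BJ)/def2-SVP in the gas phase.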